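I begin with what the forecaster could see. It had the structures, the bonds that change, the level and the medium. It had no number of the calculation, no length and no energy. Here is the step as drawn: `C=CC[N+:5](=[CH2:9])[O-:2].C1C[CH:4]=[CH:6]1>>C=CC[N:5]1[CH2:9][C@@H:6]2CC[C@@H:4]2[O:2]1`. As drawn, from left to right, this step is a 1,3-dipolar cycloaddition of a nitrone to an alkene. Partner A is `C=CC[N+:5](=[CH2:9])[O-:2]`, which bears O2, N5 and C9, and partner B is `[CH:4]1=[CH:6]CC1`, which bears C4 and C6.

I read the drawing. N5 carries the allyl group and the formal plus charge. O2 carries the formal minus charge. C9 is a bare methylene end, double-bonded to N5. In partner B, C4 and C6 are the double-bonded carbons of a four-membered ring. Two bonds form: C9-C6 and O2-C4. C9-N5 drops to a single bond, and so does C6-C4. The product has a five-membered ring of N5, C9, C6, C4 and O2, fused to the four-membered ring.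

Next, what the forecaster made of this. It reasoned that the alkene had no activating group. It expected the four-membered ring to pull the barrier below that of a plain disubstituted alkene. It expected the count from the complex to add to that barrier. The forecaster reasoned that the carbon end of the nitrone was the more nucleophilic and polarizable end, but it was mistaken about the nucleophilic end, which in a nitrone is the oxygen. It expected C9-C6 to be the shorter forming bond at the transition state, with O2-C4 the longer one. It expected both to be long. The forecaster judged that such long bonds would place the transition state early. It reasoned that the step should be exothermic, with two new bonds gained.

I turn to the calculation. The path has a single stage. The saddle point carries a single imaginary frequency of 396i cm-1. This is the exo transition state, with the reacting atoms in a ring of five.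

I check one forming bond. The optimised structure has C9-C6 at 2.20 Å at the transition state. The forecast of 2.20 Å for C9-C6 came out exactly right, which counts as a hit. Now the other one. Across the ring I find O2-C4 at 2.18 Å. The forecast of 2.30 Å for O2-C4 came out 0.12 Å too long, which counts as a hit. The new ring then has C9-C6 at 1.54 Å at the product end of the path and O2-C4 at 1.43 Å. Of the stretching of the two forming bonds in the imaginary mode, C9-C6 makes up 68%.

Now I need a yardstick for bonding. The charges are IAO charges and the bond orders are of Wiberg's kind, in the IAO basis, at B3LYP-D3(BJ)/def2-SVP. The saddle point has a C9-C6 bond order of 0.37 at the transition state and an O2-C4 bond order of 0.30. The bonds of the partners have a C9-N5 bond order of 1.39, a C6-C4 bond order of 1.51 and an N5-O2 bond order of 1.22. C9-C6 has made 37% of its change in bond order, and O2-C4 has made 32% of its change in bond order. On average the two forming bonds stand at 35% of their change in bond order. The blind forecast that the transition state would be early holds: this is an early transition state.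

Now the energies. The level is ωB97M-V/def2-TZVP//B3LYP-D3(BJ)/def2-SVP in the gas phase, the energies are given in electronic energy and a barrier is counted from the complex of the two partners, unless something else is named. I take the cost of the saddle point apart. The electronic distortion energy of partner B at B3LYP-D3(BJ)/def2-SVP in the gas phase, 7.4 kcal/mol, is smaller than that of partner A, 12.4 kcal/mol. The 12.4 kcal/mol of electronic energy to distort partner A, the 7.4 kcal/mol of electronic energy to distort partner B and the electronic interaction energy of -14.7 kcal/mol between them add up to the barrier of 5.1 kcal/mol in electronic energy above the separated molecules at B3LYP-D3(BJ)/def2-SVP in the gas phase. The other starting point gives a barrier of 11.1 kcal/mol at B3LYP-D3(BJ)/def2-SVP in the gas phase, in electronic energy, above the complex of the two partners. Keep basis-set superposition in mind: with a double-zeta basis, partners that sit close use each other's basis functions, so the complex and the saddle point both come out a few kcal/mol too low relative to the separated molecules.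

I check the effect of a medium. At B3LYP-D3(BJ)/def2-SVP, in electronic energy, the SMD (solvation model based on density) continuum model of toluene in place of the gas phase raises the barrier, counted from the separated molecules, by 1.7 kcal/mol. At B3LYP-D3(BJ)/def2-SVP, in electronic energy, the SMD (solvation model based on density) continuum model of acetonitrile in place of the gas phase raises the barrier, counted from the separated molecules, by 2.4 kcal/mol.

Over the whole step I record a -37.7 kcal/mol reaction energy at ωB97M-V/def2-TZVP//B3LYP-D3(BJ)/def2-SVP in the gas phase, in electronic energy, between the minima at the two ends of the path.

One number remains. The climb comes out as a barrier of 14.1 kcal/mol at ωB97M-V/def2-TZVP//B3LYP-D3(BJ)/def2-SVP in the gas phase, in electronic energy, above the complex of the two partners. The blind forecast of 13.5 kcal/mol for the barrier in electronic energy above the complex of the two partners at ωB97M-V/def2-TZVP//B3LYP-D3(BJ)/def2-SVP in the gas phase came out 0.6 kcal/mol too low, which counts as a hit.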